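Two bonds have to change hands in `C1CC([C@H:3]([O:8][CH:9]=[CH2:5])[CH:4]=[CH2:2])C1`. C5-C2 forms between the two terminal methylene carbons, and O8-C3 breaks at the carbon that carries the cyclobutyl ring. The product is the aldehyde `C1CC(/[CH:3]=[CH:4]/[CH2:2][CH2:5][CH:9]=[O:8])C1`.

The other four bonds of the reacting chain shift along with these two. C9-O8 rises to a double bond and becomes the carbonyl group. C3-C4 rises to a double bond next to the cyclobutyl ring. C5-C9 drops to a single bond, and C4-C2 drops to a single bond. The four-membered carbocycle itself is the same in both drawings.

What shape do the reacting atoms take at the saddle point? Going round from C3 through C4, C2, C5, C9 and O8 returns to C3, and in the optimised transition state the reacting atoms form a ring of six atoms, a chair.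

The open questions are these. Where on the path does the transition state lie? How far has each of the two bonds come there? Do the bond changes run in one stage or in two? How high is the barrier?

To speak of how far a bond has come, a measure is needed: the bond orders are of Wiberg's kind, in the IAO basis. For the energies a convention is needed too: energies are given in electronic energy at B3LYP-D3(BJ)/def2-SVP in the gas phase, unless something else is named, and a barrier is counted from the minimum at the reactant end of the path.

Where, then, is the top of the path? In the calculation the transition state comes at 43% of the stretch of the path in which the bonds change. By a second yardstick, judged by how far the bond changes have come, the transition state is central.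

What do the carbon-carbon contact and the carbon-oxygen bond look like in that region? The things to watch are the distance between the two methylene carbons and the stretch of the ether bond at C3: at 49% of the stretch of the path in which the bonds change the electronic energy at B3LYP-D3(BJ)/def2-SVP in the gas phase is 24.2 kcal/mol above the minimum at the reactant end of the path, with C5-C2 at 2.33 Å (bond order 0.37), O8-C3 at 2.01 Å (0.33).

Which of the two is further on at the saddle point itself? The computed bond orders say that O8-C3 is further along than C5-C2 at the transition state.

Is there a pause anywhere, a stretch in which one set of changes has ended and another has yet to start? As the calculation traces it, along the path the bonds change in one stage.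

How high is the climb? The path's own top corresponds to a barrier of 24.5 kcal/mol in electronic energy above the minimum at the reactant end of the path at B3LYP-D3(BJ)/def2-SVP in the gas phase. On the same geometries, the second method yields a barrier of 30.6 kcal/mol in electronic energy above the minimum at the reactant end of the path at ωB97M-V/def2-TZVP//B3LYP-D3(BJ)/def2-SVP in the gas phase.

What remains is the product end. There the question is whether the new carbon-carbon link has reached the length of an ordinary single bond, how widely O8 and C3 have parted, and where the energy stands against the starting minimum: at 99% of the stretch of the path in which the bonds change the electronic energy at B3LYP-D3(BJ)/def2-SVP in the gas phase is 4.1 kcal/mol below the minimum at the reactant end of the path, with C5-C2 at 1.61 Å (bond order 0.93), O8-C3 at 2.41 Å (0.04).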